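`C[C:9](=[C:2]=O)[CH:7](C)N`

The ring of atoms in which the bonds change has four members at the saddle point of this step, C2, C7, C9 and H7, in the reaction `C[C:9](=[C:2]=O)[CH:7](C)N>>C[CH:9]1[C:2](=O)[C:7]1(C)N`. A class here gathers steps in which the same bonds change; in this step a carbon-carbon bond forms, a carbon-hydrogen bond forms, a carbon-hydrogen bond breaks and a carbon-carbon double bond becomes a single bond; its fellow members are steps that start from one molecule, from a public data set, recomputed here. The sorting looks at the changing bonds and at which of them share an atom, at nothing beyond in the molecule; the members hold up to 9 non-hydrogen atoms. The reactant is an open-chain ketene with seven non-hydrogen atoms and no formal charge. C2 and C9 are the two carbon atoms of the ketene unit. C2 has two neighbours, the oxygen atom and C9, and is joined to each of them by a double bond. C9 bears a methyl group and is singly bonded to C7. C7 is a saturated carbon atom with four neighbours: C9, a methyl group, an amino group and H7. The reacting hydrogen atom therefore starts on the carbon atom that carries the nitrogen. In this step, C7-H7 breaks and C9-H7 forms, which places H7 on the ketene carbon C9. C7-C2 forms, a new carbon-carbon bond that joins the carbonyl carbon of the ketene unit to the amine-bearing carbon. C9-C2 drops to a single bond. The product is an isomer of the reactant, a cyclopropanone: its new ring consists of the three carbon atoms C2, C7 and C9. In that ring, C2 is a ketone carbon, C9 bears the former H7 and a methyl group, and C7 bears a methyl group and the amino group. Measured from the minimum at the reactant end of the path, the two barriers share one level, B3LYP-D3(BJ)/def2-SVP, which also gave geometries and harmonic frequencies; the gas counts as ideal, 1 atm, 298.15 K; in this class one molecule passes through the saddle point. A free energy of activation holds more than the electronic barrier: the changes in zero-point energy and thermal enthalpy, and the entropy change times minus the temperature. This step has an electronic barrier of 65.9 kcal/mol; in free energy it stands at 63.5 kcal/mol: a correction of -2.4 kcal/mol. Counted over 53 of the class's steps, the correction has a median of -3.0 kcal/mol; the middle four fifths reach from -4.1 kcal/mol to -1.1 kcal/mol; the step told here lies inside that range. To estimate a further step of this class, take 3.0 kcal/mol off its electronic barrier and expect to be within 1.9 kcal/mol, as for at least four in five counted steps. On this step the rule predicts 62.9 kcal/mol, the calculation finds 63.5 kcal/mol, 0.6 kcal/mol away, inside the margin.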